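Read from the structures, the step runs `C[Si](C)(C)C[C@H:7]1[CH:3]=[C:2](C)[O:8]1>>C[Si](C)(C)C/[CH:7]=[CH:3]/[C:2](C)=[O:8]`. The reactant `C[C:2]1=[CH:3][C@H:7](C[Si](C)(C)C)[O:8]1` is built around a four-membered ring of one oxygen and three carbons. In that ring O8 is bonded to C2 and C7, and a double bond joins C2 and C3. C2 carries a methyl group, C3 carries one hydrogen, and C7 carries one hydrogen and a trimethylsilylmethyl group. A methylene group stands between C7 and the silicon atom, and the silicon carries three methyl groups. C7 is drawn as a stereocentre. The product `C[C:2](=[O:8])/[CH:3]=[CH:7]/C[Si](C)(C)C` is an open chain that runs C7, C3, C2, O8 in that order, with the methylene group beyond C7 and the methyl group on C2. O8 is bonded to C2 alone, as a carbonyl oxygen, and the carbon-carbon double bond, drawn trans, joins C3 and C7. The stereocentre at C7 is gone. C3 is bonded to C2 and C7 on both sides of the arrow.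

Comparing the two drawings gives the bond changes. O8-C7 breaks. O8-C2 rises to a double bond, C3-C7 rises to a double bond, and C2-C3 drops to a single bond. No two atoms that stand apart in the reactant become bonded. The methyl group, the hydrogens and the trimethylsilylmethyl group stay on the carbons that carry them in the reactant. As drawn, from left to right, this step is a four-electron ring opening of a 2H-oxete.

Several questions remain open. Does the path pass through an intermediate on its way from one end to the other? Where along the path does the transition state lie? How high is it? How long is O8-C7 there? And what energy separates the two ends?

Following the path calls for energies and for a measure of each bond. For the energies, the level is B3LYP-D3(BJ)/def2-SVP in the gas phase and the energies are given in electronic energy, unless something else is named; a barrier is counted from the minimum at the reactant end of the path. For the bonds, the bond orders are of Wiberg's kind, in the IAO basis. On the question of an intermediate, the path has a single stage.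

The bond to watch is O8-C7, which joins the oxygen to the carbon bearing the trimethylsilylmethyl group. In the calculation, at 6% of the stretch of the path in which the bonds change the electronic energy at B3LYP-D3(BJ)/def2-SVP in the gas phase is 6.8 kcal/mol above the minimum at the reactant end of the path, with O8-C7 at 1.61 Å (bond order 0.82).

The next place to look is the top of the climb. The transition state comes at 52% of the stretch of the path in which the bonds change. Judged by how far the bond changes have come, the transition state is central. Its height in the calculation is a barrier in electronic energy above the minimum at the reactant end of the path at B3LYP-D3(BJ)/def2-SVP in the gas phase that comes to 16.0 kcal/mol. Beside it stands a barrier in electronic energy above the minimum at the reactant end of the path at ωB97M-V/def2-TZVP//B3LYP-D3(BJ)/def2-SVP in the gas phase that comes to 18.6 kcal/mol.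

At the saddle point the atoms to look at are again O8 and C7. On the computed path, at 52% of the stretch of the path in which the bonds change the electronic energy at B3LYP-D3(BJ)/def2-SVP in the gas phase is 16.0 kcal/mol above the minimum at the reactant end of the path, with O8-C7 at 1.98 Å (bond order 0.49). At 52% of that stretch the path is not yet at its end: the energy there lies 44.7 kcal/mol above the minimum at the product end of the path. The step has a reaction energy in electronic energy between the minima at the two ends of the path at B3LYP-D3(BJ)/def2-SVP in the gas phase that comes to -28.7 kcal/mol.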